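`C/[CH:1]=[CH:2]\C.C[C:9](=[O:4])[O:6][OH:7]`

On seeing the two structures, the forecaster pictured a transfer of the outer peroxide oxygen O7 to both alkene carbons in one event. The forecaster reasoned that a weak oxygen-oxygen bond and a pi bond would be traded for two strong carbon-oxygen bonds and a carboxylic acid. The step should therefore release much energy, and the forecaster concluded that the transition state would come early. At such a point the oxygen-oxygen bond was expected to be stretched but still present. The proton H7 was expected to remain essentially on O7, with its bond to that oxygen only slightly lengthened. The forecaster argued that the two methyl groups on the alkene carbons would make the double bond a better nucleophile toward O7, and it reasoned that the barrier should come down accordingly. The forecaster counted its estimate of the barrier from the weakly bound complex of the two molecules.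

The drawn structures fix the bookkeeping. The alkene `C/[CH:1]=[CH:2]\C` carries one methyl group on each carbon of its double bond. The peracid `C[C:9](=[O:4])[O:6][OH:7]` carries the chain from C9 through O6 and O7 to H7, and C9 is also joined to O4. In the products `C[C@@H:2]1[O:7][C@@H:1]1C` and `C[C:9](=[O:6])[OH:4]`, O7 bridges C1 and C2 in a three-membered ring, and the former H7 sits on O4. C1-O7 forms, C2-O7 forms and H7-O4 forms, while O7-H7 breaks and O7-O6 breaks. For the names used below, partner A is `C/[CH:1]=[CH:2]\C`, which bears C1 and C2, and partner B is `C[C:9](=[O:4])[O:6][OH:7]`, which bears H7, O4, O6, O7 and C9.

The geometry of the saddle point comes next, beginning with the peroxide bond. The optimised path starts with an O7-O6 distance of 1.43 Å at the reactant end of the path, and the saddle point has an O7-O6 distance of 1.84 Å at the transition state. On this length, the forecast of 1.85 Å for O7-O6 came out 0.01 Å too long, which counts as a hit. The bond from O7 to the proton is the second question. It begins with an O7-H7 distance of 0.99 Å at the reactant end of the path and reaches an O7-H7 distance of 1.01 Å at the transition state. The forecast of 1.02 Å for O7-H7 came out 0.01 Å too long, which counts as a hit. On the receiving side of the proton, O7-H7 at the transition state, 1.01 Å, is shorter than H7-O4, 1.61 Å. For the two contacts to the alkene carbons, C1-O7 at the transition state, 2.11 Å, and C2-O7, 2.08 Å, are about the same. The saddle point is characterised by a single imaginary frequency of 425i cm-1. Within that mode, O7-O6 makes up 32% of the stretching of the several forming and breaking bonds in the imaginary mode, and O7-H7 makes up 0% of the stretching of the several forming and breaking bonds in the imaginary mode.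

How far has each bond changed at this geometry? For the quantities that answer this, charges are IAO charges and bond orders are Wiberg bond orders in the IAO basis, at B3LYP-D3(BJ)/def2-SVP. For the peroxide bond, O7-O6 has covered 47% of the way to its product bond order at the transition state. For the carbon-oxygen contacts, C1-O7 has covered 31% of the way to its product bond order and C2-O7 has covered 32% of the way to its product bond order. For the proton, O7-H7 has covered 10% of the way to its product bond order and H7-O4 has covered 16% of the way to its product bond order. As for the sequence, along the path O7-O6 changes before O7-H7, and along the path C2-O7 and C1-O7 change together. Over the whole set, the several forming and breaking bonds have made 27% of their change in bond order on average at the transition state. Regarding the position of the saddle point on the path, the blind forecast that the transition state would be early holds: the transition state is early.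

Electron flow between the two molecules can be read from the charges: partner A has given up 0.35 e of charge at the transition state. On the leaving side, the analysis shows O6 with a charge of -0.16 e at the reactant end of the path and O6 with a charge of -0.34 e at the transition state.

The energies remain. As to conventions, the level is ωB97M-V/def2-TZVP//B3LYP-D3(BJ)/def2-SVP in the gas phase and the energies are given in electronic energy with zero-point energy, unless something else is named; a barrier is counted from the complex of the two partners. Between the ends of the path the calculation finds a -54.4 kcal/mol reaction energy in electronic energy with zero-point energy between the minima at the two ends of the path at ωB97M-V/def2-TZVP//B3LYP-D3(BJ)/def2-SVP in the gas phase. A decomposition of the climb is available from another starting point: the 1.3 kcal/mol of electronic energy to distort partner A, the 27.2 kcal/mol of electronic energy to distort partner B and the electronic interaction energy of -17.8 kcal/mol between them add up to the barrier of 10.7 kcal/mol in electronic energy above the separated molecules at B3LYP-D3(BJ)/def2-SVP in the gas phase. The climb from the complex comes out as a barrier of 25.7 kcal/mol in electronic energy with zero-point energy above the complex of the two partners at ωB97M-V/def2-TZVP//B3LYP-D3(BJ)/def2-SVP in the gas phase. The blind forecast of 14.0 kcal/mol for the barrier in electronic energy with zero-point energy above the complex of the two partners at ωB97M-V/def2-TZVP//B3LYP-D3(BJ)/def2-SVP in the gas phase came out 11.7 kcal/mol too low.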